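`FC(F)(F)[C:3]([CH2:2][CH2:1][C:9](c1ccccc1)=[CH2:8])=[CH2:7]`

Take the structure as drawn. C3 carries a trifluoromethyl group and C9 carries a phenyl group. Each of these two carbons also holds a double bond to a methylene end: C3 to C7, and C9 to C8. Between C3 and C9 runs a chain of two methylene carbons, C2 and C1, joined to each other by a single bond. Each group thus stands next to the reacting termini, and none of the four atoms C1, C2, C7 and C8 bears a group.

The step as drawn is `FC(F)(F)[C:3]([CH2:2][CH2:1][C:9](c1ccccc1)=[CH2:8])=[CH2:7]>>FC(F)(F)[C:3](=[CH2:2])[CH2:7][CH2:8][C:9](c1ccccc1)=[CH2:1]`.

As drawn, from left to right, this step is a Cope rearrangement.

Which bonds are involved? The new bond C8-C7 forms and the bond C1-C2 breaks. C9-C1 rises to a double bond and C2-C3 rises to a double bond, while C8-C9 drops to a single bond and C3-C7 drops to a single bond. The reacting atoms C1, C2, C3, C7, C8 and C9 form a ring of six atoms at the transition state, and that ring is a chair. Both sides of the arrow show the same compound, with the labels in new places.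

What should the two groups do to the height of the barrier? The forecaster reasoned that the phenyl group on C9 would stabilise a transition state with radical character at that carbon. It thought the barrier would lie somewhat under that of the bare parent diene. It judged that the trifluoromethyl group would have a mild effect on this pericyclic step.

Where along the path should the top of the barrier come? The forecaster argued that reactant and product were one compound, so the transition state should lie midway.

And how should the bonds move? The forecaster assumed a concerted pericyclic process running smoothly in one stage. It reasoned that the two groups were placed symmetrically toward the two termini, and it concluded that bond breaking at C1-C2 and bond formation at C8-C7 should go in lockstep, with neither change leading.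

Which distances tell the story along the path? The two to watch are C8-C7, between the methylene ends, and C1-C2, between the chain carbons. Energies are given in electronic energy at B3LYP-D3(BJ)/def2-SVP in the gas phase, unless something else is named, and a barrier is counted from the minimum at the reactant end of the path. Bond orders are Wiberg bond orders in the IAO basis and charges are IAO charges. 1% into the stretch of the path in which the bonds change, the electronic energy at B3LYP-D3(BJ)/def2-SVP in the gas phase stands at 8.9 kcal/mol above the minimum at the reactant end of the path; C8-C7 is 2.60 Å long (bond order 0.06), C1-C2 is 1.58 Å long (0.95).

Where does the top of the barrier stand, and how high is it? The transition state comes at 48% of the stretch of the path in which the bonds change. The saddle point shows both bonds of the pair at once. 48% into the stretch of the path in which the bonds change, the electronic energy at B3LYP-D3(BJ)/def2-SVP in the gas phase stands at 26.4 kcal/mol above the minimum at the reactant end of the path; C8-C7 is 1.78 Å long (bond order 0.68), C1-C2 is 1.73 Å long (0.74). For the height of that saddle point, the calculation finds a barrier of 26.4 kcal/mol in electronic energy above the minimum at the reactant end of the path at B3LYP-D3(BJ)/def2-SVP in the gas phase. Beside it stands a barrier of 33.6 kcal/mol in electronic energy above the minimum at the reactant end of the path at ωB97M-V/def2-TZVP//B3LYP-D3(BJ)/def2-SVP in the gas phase. The blind forecast of 30.0 kcal/mol for the barrier in electronic energy above the minimum at the reactant end of the path at B3LYP-D3(BJ)/def2-SVP in the gas phase came out 3.6 kcal/mol too high. As to the place of the saddle point, the blind forecast that the transition state would be central holds: judged by how far the bond changes have come, the transition state is central.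

Do the two bonds move in step, or does one go ahead of the other? At the transition state, C8-C7 is further along than C1-C2. Along the stretch, C8-C7 reaches half of its change at 38% of the stretch of the path in which the bonds change, and C1-C2 reaches half of its change at 61% of that stretch. The blind forecast that the two bonds would change together along the path does not hold: along the path C8-C7 changes before C1-C2. For the overall form of the path, the forecast that the path would run in one stage holds: along the path the bonds change in one stage.

What is there to read on the far side of the barrier? The same pair of bonds is the thing to look at. 74% into the stretch of the path in which the bonds change, the electronic energy at B3LYP-D3(BJ)/def2-SVP in the gas phase stands at 19.6 kcal/mol above the minimum at the reactant end of the path; C8-C7 is 1.62 Å long (bond order 0.89), C1-C2 is 2.17 Å long (0.25).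

At 74% of that stretch the path is not yet at its end: the energy there lies 19.6 kcal/mol above the minimum at the product end of the path. The step has a 0.0 kcal/mol reaction energy in electronic energy between the minima at the two ends of the path at B3LYP-D3(BJ)/def2-SVP in the gas phase.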